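The bonds to be made and those that change in order carry the atom labels of `C=C[N:9]=[N+:3]=[N-:7].C[C:4]1=[CH:6]C1>>C=C[N:9]1[N:3]=[N:7][C@:4]2(C)C[C@H:6]12`. As drawn, from left to right, this step is a 1,3-dipolar cycloaddition of an azide to an alkene. N9-C6 forms between the substituted nitrogen of the azide and the ring carbon that bears hydrogen. N7-C4 forms between the terminal nitrogen of the azide and the ring carbon that bears the methyl group. These are the two new bonds, and no bond breaks. N9-N3 drops to a single bond, and C6-C4 drops to a single bond.

The azide is vinyl azide, a chain of three nitrogens, N9, N3 and N7, drawn with a double bond from N9 to N3 and another from N3 to N7. N3 carries a formal positive charge and N7 a formal negative charge. N9 carries the vinyl group, and the two carbons of that group take no part in the bonds that change. The alkene is methylcyclopropene, a three-membered ring made of C4, C6 and one unlabelled methylene carbon, with its double bond between C4 and C6. C4 bears the methyl group and C6 bears one hydrogen.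

At the saddle point the reacting atoms N9, N3, N7, C4 and C6 form a ring of five atoms.

The product is a fused bicyclic compound without formal charges. Its new five-membered ring of N9, N3, N7, C4 and C6 shares the C6-C4 bond with the three-membered ring. N9 keeps the vinyl group, and C4 and C6 are drawn as stereocentres. Geometries from B3LYP-D3(BJ)/def2-SVP; on them electronic energies in the gas phase, barriers from the separated molecules. This step's barrier is 18.3 kcal/mol at M06-2X/def2-TZVP and 15.9 kcal/mol at ωB97M-V/def2-TZVP: it moves by -2.4 kcal/mol. In its class, 443 steps computed alike, the same change comes to -2.4 kcal/mol in the median and to between -2.7 kcal/mol and -1.9 kcal/mol in eight of ten: this step lies inside that span. What to allow for on a next step of this class computed alike: 0.5 kcal/mol around the barrier at M06-2X/def2-TZVP with the class's median added, as in eight of ten or more of these steps. On this step itself 18.3 kcal/mol with the median added gives 15.9 kcal/mol, 0.0 kcal/mol from the 15.9 kcal/mol at ωB97M-V/def2-TZVP: within that allowance.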